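`N[C:6](O)=[N+:4]=[CH-:1].C[CH2:9]C`

Let us begin with what stays the same in both reactions. Propane, `C[CH2:9]C`, is the partner each time, and its central carbon C9 carries the hydrogen H9 that has to move. The other partner is a chain of three atoms, C1, N4 and C6, drawn with a formal plus charge on N4 and a formal minus charge on C1. An amino group sits on C6 in both. What must happen? C9-C1 forms at one end of the chain, C6-H9 forms at the other, C9-H9 breaks, and C6-N4 drops to a single bond, all in the same step.

And what changes? One group on C6. The hydroxy member has a hydroxy group there, `N[C:6](O)=[N+:4]=[CH-:1]`, and the hydrogen member has a hydrogen, `N[CH:6]=[N+:4]=[CH-:1]`. The change therefore sits directly on an atom that takes on a new bond. You have two questions to ask: what happens to the barrier, and what happens at the transition state?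

Take the barrier. For the energies, barriers are counted from the complex of the two partners; unless something else is named they are given in electronic energy, in the gas phase, at ωB97M-V/def2-TZVP//B3LYP-D3(BJ)/def2-SVP. In the calculation, from the hydrogen member to the hydroxy member the barrier in electronic energy above the complex of the two partners at ωB97M-V/def2-TZVP//B3LYP-D3(BJ)/def2-SVP in the gas phase goes down by 1.2 kcal/mol, from 47.0 kcal/mol to 45.8 kcal/mol.

Now look at each member's transition state, with one convention in hand: the charges are IAO charges and the bond orders are of Wiberg's kind, in the IAO basis, at B3LYP-D3(BJ)/def2-SVP. The group stands on C6. The bond to ask about next is therefore C6-H9. How has it come along beside C9-C1? At the transition state of the hydroxy member, C6-H9 is further along than C9-C1, and at the transition state of the hydrogen member, C6-H9 is further along than C9-C1. Then turn to the bond that breaks on the propane side, C9-H9. At the transition state of the hydroxy member, C9-C1 is less advanced than C9-H9, and C9-H9 is further along than C9-C1 at the transition state of the hydrogen member.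

Where on the path does each saddle point stand? The transition state is central in both members. How evenly do the bonds change, and what charge do C9 and H9 carry? The two members are about the same in the mean share of their change in bond order that the three forming and breaking bonds have made, the charge on C9, the charge on H9 and the synchronicity, all at the transition state.

Now go back to the chain, to the atom that bears the group. On C6, the charge on C6 at the transition state of the hydrogen member, 0.00 e, is more negative than that at the transition state of the hydroxy member, 0.33 e. Move to the opposite end of the chain, where the carbon meets propane. There, the charge on C1 at the transition state of the hydrogen member, -0.16 e, is more positive than that at the transition state of the hydroxy member, -0.19 e.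

Where does the step end, once you reach the product with its new carbon-nitrogen chain? The reaction energy in electronic energy between the minima at the two ends of the path at ωB97M-V/def2-TZVP//B3LYP-D3(BJ)/def2-SVP in the gas phase for the hydrogen member, -44.8 kcal/mol, and that for the hydroxy member, -44.4 kcal/mol, are about the same.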